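A: Read the labels in `c1ccccc1O[C@@:5](OC(C)(C)C)([NH2+:11][C@H]1CO[C@@H](CNCCCCCCC)[C@H]1O)[O-:10].[O:2]=[c:7]1cccc[nH:9]1>>c1(ccccc1)O[C@@:5](OC(C)(C)C)([NH:11][C@H]1CO[C@@H](CNCCCCCCC)[C@H]1O)[OH:10].c1c[n:9][c:7](cc1)[OH:2]`: O10-H9 and H11-O2 form, N11-H11 and N9-H9 break.

B: What sits on the reacting atoms?

A: N11 carries the formal positive charge and bears H11, a second hydrogen, C5 and a ring carbon. The neighbouring ring carbon bears a hydroxyl group. C5 bears O10, which carries the formal negative charge, plus a phenoxy group and a tert-butoxy group. In the pyridone, H9 sits on N9, and O2 is double-bonded to C7, the neighbour of N9.

B: So each molecule gives one hydrogen and takes one: H9 leaves N9 for O10, and H11 leaves N11 for O2?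

A: Yes. The step is a proton relay by way of 2-pyridone that turns a zwitterionic tetrahedral adduct into the neutral form.

B: At the transition state, is H9 nearer to N9 or to O10? Is H11 nearer to N11 or to O2?

A: On the forming side, H11-O2 in the transition structure, 1.40 Å, is longer than O10-H9, 1.15 Å. On the breaking side, N9-H9 at the transition state, 1.35 Å, is longer than N11-H11, 1.14 Å.

B: And on either side of the saddle point?

A: The bonds that break show N11-H11 at 1.05 Å at the start of the path and an N9-H9 distance of 1.05 Å at the reactant end of the path. The new bonds show an O10-H9 length of 0.99 Å at the path's end and an H11-O2 distance of 1.00 Å at the end of the path.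

B: Can we put a second measure on those four bonds?

A: We can, and one term comes first: the bond orders are Wiberg's, by GFN2-xTB. For the new bonds, the saddle point has O10-H9 with a bond order of 0.51 at the saddle point and H11-O2 with a bond order of 0.26. For the bonds that break, it has N11-H11 with a bond order of 0.63 and N9-H9 with a bond order of 0.35.

B: What about the two carbon-oxygen bonds beside the hydrogens, C5-O10 and O2-C7?

A: The computation yields C5-O10 with a bond order of 1.12 and O2-C7 with a bond order of 1.35.

B: What is the barrier?

A: Behind energies and geometries stands a neural network potential, OrbMol v2. For the energies: barriers count from the starting minimum, as gas-phase electronic energy, except where stated; at the reactant end the molecules lie together as one complex. The step needs a 5.8 kcal/mol barrier. The barrier rests on one initial conformer.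

B: And where does the step finish?

A: It comes out at a -2.8 kcal/mol reaction energy between the minima at either end, the products staying together as one complex. The potential was fitted to ωB97M-V with def2-TZVPD. To match DFT on like steps, the energy of the saddle point was lowered by three tenths of a kcal/mol.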